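Let us put on the whiteboard what the forecaster could see, and what not. It saw the two drawn molecules, the list of bonds that change, and the question; it saw no number. We write the reaction out as `C[C:2]#[C:5]O.N[C:6](=[CH2:8])[CH3:9]>>C/[C:2](=[CH:5]\O)[CH2:8][C:6](N)=[CH2:9]`. To fix the names, partner A is `[CH2:8]=[C:6]([CH3:9])N`, which bears H9, C6, C8 and C9, and partner B is `C[C:2]#[C:5]O`, which bears C2 and C5.

We read the drawing for ourselves. C8 is the methylene end of the double bond in partner A, C6 carries the amino group, and C9 is the methyl carbon that bears H9. In partner B, C2 carries a methyl group and C5 carries the hydroxyl group. C8-C2 forms, H9-C5 forms, and C9-H9 breaks. C9-C6 rises to a double bond, C6-C8 drops to a single bond, and C2-C5 drops from a triple to a double bond. The six atoms C8, C6, C9, H9, C5 and C2 close a ring at the saddle point.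

Now the forecast. The forecaster reasoned that the amino group on C6 should push electron density into partner A. It expected positive character to build at C6, and it expected the nitrogen lone pair to steady that charge. The forecaster thought that this would be the main thing bringing the barrier down. It also reasoned that the hydroxyl group would feed density toward C2 and would work against attack there. The forecaster argued that an alkyne should accept the transfer somewhat readily. Weighing these, it expected a climb below that of an ene reaction without any such help.

On geometry, the forecaster pictured a new carbon-carbon contact that would already be drawn in at the saddle point. It expected the hydrogen to be roughly midway in flight between its two carbons. The forecaster concluded that the saddle point should sit near the middle of the path, because it thought that neither making nor breaking would be at an extreme.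

We turn to the calculation, geometry before energy. It finds that the path runs in one stage. The saddle point carries a single imaginary frequency of 654i cm-1, and its ring shows 1.64 Å for H9-C5 and 2.16 Å for C8-C2 and 1.22 Å for C9-H9 at the transition state. The hydrogen thus sits closer to C9 than the forecaster's guess of roughly midway had put it. For reference, the methyl bond starts as C9-H9 at 1.10 Å at the reactant end of the path, and the carbon-carbon bond ends as C8-C2 at 1.52 Å at the product end of the path.

How far have the bonds changed? A word on definitions: the charges are IAO charges and the bond orders are of Wiberg's kind, in the IAO basis, at B3LYP-D3(BJ)/def2-SVP. With that settled, the calculation gives C8-C2 with a bond order of 0.38 at the transition state and C9-H9 with a bond order of 0.68. Over the ring as a whole, the three forming and breaking bonds have made 31% of their change in bond order on average. For the hydrogen, C9-H9 and H9-C5 are about equally far along at the transition state. As for the flow of charge between the two molecules, partner A has given up 0.18 e of charge at the transition state.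

Next the energies, and here we need a convention: what follows is electronic energy at ωB97M-V/def2-TZVP on geometries from B3LYP-D3(BJ)/def2-SVP in the gas phase wherever nothing else is named, with each barrier counted from the complex of the two partners. The calculation gives a 40.7 kcal/mol barrier in electronic energy above the complex of the two partners at ωB97M-V/def2-TZVP//B3LYP-D3(BJ)/def2-SVP in the gas phase. Beyond the saddle point it gives a reaction energy of -40.5 kcal/mol in electronic energy between the minima at the two ends of the path at ωB97M-V/def2-TZVP//B3LYP-D3(BJ)/def2-SVP in the gas phase.

What does bending the two molecules into the ring cost? According to the calculation, the 17.9 kcal/mol of electronic energy to distort partner A, the 25.7 kcal/mol of electronic energy to distort partner B and the electronic interaction energy of -15.1 kcal/mol between them add up to the barrier of 28.5 kcal/mol in electronic energy above the separated molecules at B3LYP-D3(BJ)/def2-SVP in the gas phase.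

Now we go through the items one by one. On the barrier: the blind forecast of 30.0 kcal/mol for the barrier in electronic energy above the complex of the two partners at ωB97M-V/def2-TZVP//B3LYP-D3(BJ)/def2-SVP in the gas phase came out 10.7 kcal/mol too low. On the carbon-carbon distance: the blind forecast of 2.15 Å for C8-C2 at the transition state came out 0.01 Å too short, which counts as a hit. On the bond from the methyl carbon to the hydrogen: the forecast of 1.32 Å for C9-H9 came out 0.10 Å too long, which counts as a hit. On the place of the saddle point along the path: the blind forecast that the transition state would be central does not hold: the transition state is early.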